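Start with what sits on the reacting atoms. The alkene `C/[CH:6]=[CH:2]\N` has two ends: C6 bears a methyl group and C2 bears an amino group. The partner `C[C:5](=O)[NH2:4]` is an amide: C5 carries a methyl group, a doubly bonded oxygen and the nitrogen N4. Drawn with the oxygen labelled, the same molecule reads `C[C:5](N)=[O:7]`, and that oxygen is O7.

This pair can go two ways. Channel 1 is `C/[CH:6]=[CH:2]\N.C[C:5](=O)[NH2:4]>>C[C:5](=O)[CH:2](N)[CH:6](C)[NH2:4]`. Here C5-C2 forms and N4-C6 forms, C5-N4 breaks, and C2-C6 drops to a single bond. The amide nitrogen ends up on C6, the carbonyl group ends up on C2, and the product is the open chain `CC(=O)C(N)C(C)N`, with a ketone carbonyl and two amino groups.

Channel 2 is `C/[CH:6]=[CH:2]\N.C[C:5](N)=[O:7]>>C[C@@:5]1(N)[O:7][C@@H:2](N)[C@H:6]1C`. Here C5-C6 forms and O7-C2 forms, while C2-C6 and C5-O7 each drop to a single bond. The amide nitrogen stays on C5. The product `C[C@@H]1[C@H](N)O[C@@]1(C)N` holds a ring of four atoms, three carbons and one oxygen, with an amino group on each of two ring carbons. In both channels the reacting atoms form a ring of four atoms at the transition state.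

The forecaster reasoned from the drawings alone. The forecaster reasoned that the alkene would push electron density onto C6. It reasoned that C2 would become electron poor as that density moved toward the carbonyl. It argued that C5 would be the electrophilic carbon of the amide. The forecaster thought that channel 2 would respect this polarity, with C6 bonding to C5 and O7 closing onto C2. It judged that channel 2 would need no strong sigma bond to break. The forecaster thought that channel 1 would pair like with like at both new bonds. It argued that channel 1 would also have to break the conjugated carbon-nitrogen bond of the amide in the same cramped arrangement. The forecaster expected that channel 2 would have the clearly lower barrier. It also guessed a figure for the gap between the two barriers.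

The energies are the RGD1 data set's own, at B3LYP-D3/TZVP; the set assigned each saddle point to its reaction with a trained classifier and reports no path followed from any of them at a DFT level; bond orders and charges are ours, at B3LYP-D3(BJ)/def2-SVP on the data set's geometries. Unless something else is named, an energy here is an electronic energy at B3LYP-D3/TZVP in the gas phase, and a barrier is counted from the separate reactants, each as the data set optimised it on its own. As to the two barriers, the blind forecast that channel 2 would have the lower barrier holds: the barrier in electronic energy at B3LYP-D3/TZVP in the gas phase (above the separate reactants, each as the data set optimised it on its own) on channel 2, 47.5 kcal/mol, is lower than that on channel 1, 55.3 kcal/mol. The blind forecast of 20.0 kcal/mol for the gap by which channel 2 would lie below the other, both barriers taken in electronic energy at B3LYP-D3/TZVP in the gas phase (above the separate reactants, each as the data set optimised it on its own), came out 12.2 kcal/mol too large.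

Now for the two saddle points themselves. Bond orders are Wiberg bond orders in the IAO basis, at B3LYP-D3(BJ)/def2-SVP on the data set's geometries. The saddle point of channel 1 shows lengths of 1.88 Å for C5-C2 and 2.04 Å for N4-C6 and 1.55 Å for C5-N4 at the transition state of channel 1. On average the three forming and breaking bonds stand at 42% of their change in bond order. The saddle point of channel 2 shows lengths of 1.70 Å for C5-C6 and 2.36 Å for O7-C2 at the transition state of channel 2. On average the two forming bonds stand at 48% of their change in bond order.

Next come the two products, the open chain and the ring. On that side of the reaction, the reaction energy in electronic energy at B3LYP-D3/TZVP in the gas phase (between the molecules of the two sides, each as the data set optimised it on its own) on channel 1, 0.2 kcal/mol, is lower than that on channel 2, 11.0 kcal/mol.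

Back to the barriers, set side by side: the barrier in electronic energy at B3LYP-D3/TZVP in the gas phase (above the separate reactants, each as the data set optimised it on its own) of channel 2 lies 7.8 kcal/mol below that of channel 1. No winner is named among these channels: the data set holds further channels from this reactant that are not told here.

What separates the two saddle points as structures? On where each one stands between its two sides, the transition state is central in both channels. How evenly do the changing bonds share the change at each saddle point? The synchronicity at the transition state of channel 1, 0.85, is larger than that at the transition state of channel 2, 0.46. Bond by bond, the new carbon-carbon bond of channel 1 is the one to compare with its neighbours. At the transition state of channel 1, C5-C2 is further along than N4-C6, and at the transition state of channel 1, C5-N4 is less advanced than C5-C2. The ring of channel 2 has its own pair of new bonds to compare, one to carbon and one to oxygen. For that pair, at the transition state of channel 2, O7-C2 is less advanced than C5-C6.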